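The reaction as drawn is `OC[C@H]1O[C@H]([C@H](O)[C@@H]1O)c1c2c(c(SC)n[c:5](n2)[Cl:7])[nH]n1.C[NH:6]C>>c12c(c(n[nH]1)[C@H]1[C@H](O)[C@H](O)[C@H](O1)CO)n[c:5](nc2SC)[NH+:6](C)C.[Cl-:7]`. On the left, C5 carries Cl7 and has a ring nitrogen on each side. The ring containing these nitrogens has six members and bears a methylsulfanyl group on the carbon beyond one of them. This ring is fused to a five-membered ring with two adjacent nitrogens, one of which bears hydrogen. The carbon next to the other nitrogen carries a five-membered ring containing oxygen, which has a hydroxymethyl group and two hydroxyl groups. In the dimethylamine, N6 bears two methyl groups and one hydrogen. On the right, N6 retains that hydrogen and carries a formal positive charge, and Cl7 appears as chloride. In kind, the step is an attack of a neutral amine at a chlorine-bearing heteroaryl carbon.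

One bond forms, C5-N6, and one breaks, C5-Cl7. Both bonds share C5, so a single carbon exchanges chlorine for nitrogen. No other bond differs between the two sides of the drawing. What do these two bonds look like at the saddle point, and what do they measure on either side of it? The optimised structures have a C5-Cl7 distance of 1.74 Å at the reactant end of the path and C5-N6 measuring 1.49 Å at the end of the path. The saddle point shows lengths of 1.75 Å for C5-N6 and 1.89 Å for C5-Cl7 in the transition state.

In this discussion, bond orders (Wiberg) and charges are those of GFN2-xTB. What bond order does each of the two bonds have in that structure? The computation shows C5-N6 with a bond order of 0.57 at the saddle and C5-Cl7 with a bond order of 0.79. Which of the two partners gives electrons? The dimethylamine has given up charge at the saddle point, and the substrate has taken up charge at the saddle point.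

Two energetic questions remain: how high is the barrier, and where does the step come out? OrbMol v2 (a neural network potential) gave both geometries and energies. Throughout, the scale is gas-phase electronic energy, from the complex of the two partners, unless noted. For this attack on C5, the calculation finds a 24.8 kcal/mol barrier. The step comes out with a reaction energy of 4.7 kcal/mol, between the two end minima, the products staying together as an ion pair. The path was traced from one starting conformer. The potential was fitted to ωB97M-V/def2-TZVPD. A correction fitted to DFT on related steps lowered the energy of the saddle point by three tenths of a kcal/mol.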